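Let us begin with what the forecaster had in front of it: the two structures, the bonds that change, the level and the medium, and none of the calculation's numbers. Here is the step on the board: `c1c(-c2ccccc2)[c:9](cc2oc(ccc12)=O)[O-:2].[Br:7][CH2:3]c1ccc(F)cc1>>c1cc(F)ccc1[CH2:3][O:2][c:9]1cc2oc(ccc2cc1-c1ccccc1)=O.[Br-:7]`. In kind, the step is a substitution of halide by an aryloxide. In the substrate, O2 bears the negative charge and sits on ring carbon C9, and a phenyl group stands on the neighbouring ring carbon. In the fluorobenzyl bromide, C3 is a methylene carbon bonded to Br7 and to a ring with a fluorine para to it. On the product side, O2 is bonded to C3 and bromide stands alone. So O2-C3 forms and C3-Br7 breaks.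

What did the forecaster make of these drawings? The forecaster reasoned that the charge on O2 would spread into the ring and on into the lactone carbonyl. It expected a much poorer nucleophile than a simple alkoxide. The forecaster thought that pulling charge back onto O2 would cost energy. It reasoned that the ring on C3 would help by conjugating with that carbon at the transition state. The forecaster concluded with one figure for the barrier. It reasoned that bromide would be a good leaving group and that the transition state would be roughly central. It guessed one length for each of the two changing bonds.

Now we turn to the energy, and we fix our terms: values are gas-phase electronic energy, measured from the complex of the two partners, unless noted. OrbMol v2 (a neural network potential) yielded the structures and energies. How high is the climb? The calculation gives a barrier of 14.8 kcal/mol. The blind forecast of 13.0 kcal/mol for the barrier proved 1.8 kcal/mol too low. A single initial conformer lies behind the barrier.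

Next we look at the bonds themselves. For the bonds at the transition state, charges and Wiberg bond orders were computed with GFN2-xTB. On the board we write a bond order of 0.33 for O2-C3 at the saddle, a bond order of 0.43 for C3-Br7 and a bond order of 1.33 for C9-O2.

Then we come to the lengths, and we take the bond that breaks. For this bond, the computation yields C3-Br7 measuring 1.98 Å in the path's first minimum and a C3-Br7 distance of 2.54 Å at the transition state. The guess of 2.38 Å for C3-Br7 turned out 0.16 Å too short. We finish with the bond that forms, which shows O2-C3 at 1.45 Å at the path's end and an O2-C3 distance of 2.00 Å at the saddle. The forecast of 2.02 Å for O2-C3 ended up 0.02 Å too long. The potential mimics ωB97M-V/def2-TZVPD.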